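Bonds to make and break in `C[C@H:3]([NH:2]N)[CH2:9][O:8]N>>C[C@@H:3]([O:8]N)[CH2:9][NH:2]N`: C9-N2 and C3-O8 form, C9-O8 and C3-N2 break. The steps of one class all share one pattern of changing bonds between the same elements; in this step a carbon-nitrogen bond forms, a carbon-oxygen bond forms, a carbon-nitrogen bond breaks and a carbon-oxygen bond breaks; the members are steps that start from one molecule, taken from two public data sets and computed anew. Of a structure only the changing bonds, and which of them have an atom in common, decide on membership; 10 non-hydrogen atoms is the largest member's size.

Note to self on the reactant: it is one neutral molecule, a three-carbon chain with no ring and no formal charge anywhere in the drawing. C3 is the middle carbon of that chain and carries the methyl group, one hydrogen and N2. C9 is the methylene end, bonded to C3 and to O8. N2 bears one hydrogen and a terminal amino group, which makes a hydrazinyl substituent on C3. O8 bears a terminal amino group of its own, which makes an aminooxy substituent on C9. Of the two reacting carbons, only C3 is a stereocentre. At the saddle point the reacting atoms C3, N2, C9 and O8 form a ring of four atoms. What is new in the product: C3 now bears the aminooxy group through O8, and C9 now bears the hydrazinyl group through N2. Put O8 in the place of N2 in the atom order and the two drawings give C3 opposite handedness, so that centre is drawn inverted.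

The geometries come from B3LYP-D3(BJ)/def2-SVP; the barriers, electronic energies in the gas phase, count from the minimum at the reactant end of the path. The barrier of this step: 87.0 kcal/mol at M06-2X/def2-TZVP; 85.1 kcal/mol at ωB97M-V/def2-TZVP; the move, -1.9 kcal/mol. Among the 107 steps of its class computed alike the median move is -2.1 kcal/mol; between -3.6 kcal/mol and -0.8 kcal/mol lie eight of ten: this step lies inside that span. Take the barrier at M06-2X/def2-TZVP of a next step computed alike and add the median of its class; the barrier at ωB97M-V/def2-TZVP should lie within 1.5 kcal/mol of that: it held in eight of ten or more of these steps. Left as it stands, this step's 87.0 kcal/mol at M06-2X/def2-TZVP lies 1.9 kcal/mol from its barrier at ωB97M-V/def2-TZVP; the sum with the median, 84.9 kcal/mol, is 0.2 kcal/mol off, within the allowance. This step belongs to the 107 steps counted.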